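Student: What happens, bond by bond, in `[CH:1]#[N+:2][CH2-:3].C[C:9](C)=[CH:8]C1OCCO1>>C[C:9]1(C)[CH:1]=[N:2][CH2:3][C@@H:8]1C1OCCO1`?

Tutor: Start with the bonds that have to be made and broken. Two bonds form: C1-C9 and C3-C8. Nothing has to be broken outright, but C9-C8, drawn double in the alkene `C[C:9](C)=[CH:8]C1OCCO1`, drops to a single bond. The carbon-nitrogen triple bond of `[CH:1]#[N+:2][CH2-:3]` is drawn double in the product. Let us read the atoms one at a time. In `[CH:1]#[N+:2][CH2-:3]`, C1 carries a hydrogen and stands at one end of a chain of three atoms; N2 in the middle bears a formal positive charge; C3, the methylene end, bears a formal negative charge. In the other partner, C9 carries two methyl groups, and C8 carries one hydrogen and the ring with the two oxygen atoms. That ring has five atoms and is drawn alike on both sides. The drawing pairs the atoms this way: C1 goes to C9, the carbon with the two methyl groups, and C3 goes to C8. In the product, C1 stands between C9 and N2, and C3 stands between N2 and C8. The formal charges on N2 and C3 are gone. The new ring has five atoms, one of them nitrogen.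

The step drawn here, read from left to right, is a 1,3-dipolar cycloaddition of a nitrile ylide to an alkene.

Now we can walk along the path, and two conventions come with us. Unless something else is named, an energy here is an electronic energy at B3LYP-D3(BJ)/def2-SVP in the gas phase and a barrier is counted from the complex of the two partners. The charges are IAO charges and the bond orders are of Wiberg's kind, in the IAO basis. The path runs in one stage.

Watch the pair C1 and C9, and the pair C3 and C8. At 26% of the stretch of the path in which the bonds change, the electronic energy at B3LYP-D3(BJ)/def2-SVP in the gas phase is 11.8 kcal/mol above the complex of the two partners, with C1-C9 at 2.48 Å (bond order 0.18), C3-C8 at 2.53 Å (0.17).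

Where does the transition state lie? 32% of the stretch of the path in which the bonds change lies before the transition state.

How high is the barrier there? The calculation finds a barrier that comes to 12.1 kcal/mol above the complex of the two partners, in electronic energy at B3LYP-D3(BJ)/def2-SVP in the gas phase. Beside it stands a barrier that comes to 13.4 kcal/mol above the complex of the two partners, in electronic energy at ωB97M-V/def2-TZVP//B3LYP-D3(BJ)/def2-SVP in the gas phase.

How far have the two forming bonds come at that saddle point? Early or late is judged here by the bond orders: on average the two forming bonds have come 24% of their way at the transition state (early under 40%, late over 60%), which makes it early; the place on the way, in per cent of the stretch, is a second measure.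

Now look again at the same two pairs, C1 and C9, C3 and C8. At 73% of the stretch of the path in which the bonds change, the electronic energy at B3LYP-D3(BJ)/def2-SVP in the gas phase is 16.0 kcal/mol below the complex of the two partners, with C1-C9 at 1.94 Å (bond order 0.75), C3-C8 at 2.02 Å (0.77). From the point at 73% of that stretch the energy has 48.0 kcal/mol yet to fall to the minimum at the product end of the path. The calculation gives a -64.0 kcal/mol reaction energy between the minima at the two ends of the path, in electronic energy at B3LYP-D3(BJ)/def2-SVP in the gas phase. B3LYP-D3(BJ)/def2-SVP puts this step's reaction energy too high: on the same geometries ωB97M-V/def2-TZVP gives -71.8 kcal/mol.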